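In `O=[C:4](O[CH2:8][CH:5]=O)[OH:2]>>O=[C:4]1O[CH2:8]1.O=[CH:5][OH:2]`, the bonds to be made are C8-C4 and C5-O2, and the bonds to be broken are C8-C5 and C4-O2. The steps classed with this one are steps that start from one molecule, taken from two public data sets and computed anew; they share one pattern of bonds with it: a carbon-carbon bond forms, a carbon-oxygen bond forms, a carbon-carbon bond breaks and a carbon-oxygen bond breaks. The sorting looks at the changing bonds and at which of them share an atom, at nothing beyond in the molecule; the members hold up to 10 non-hydrogen atoms. The reactant `O=[CH:5][CH2:8]O[C:4](=O)[OH:2]` is a single open-chain molecule, a monoester of carbonic acid. Its carbonyl carbon C4 bears three oxygens: a doubly bonded oxygen, the hydroxyl oxygen O2 and an ester oxygen. The ester oxygen is bonded to the methylene carbon C8, which carries two hydrogens. C8 is bonded in turn to C5, the carbon of an aldehyde group, with a doubly bonded oxygen and one hydrogen on it. The reactant has no direct bond between C4 and C8, which are linked through the ester oxygen, and none between C5 and O2. Each of the four reacting atoms lies in two of the changing bonds: C4 in C8-C4 and C4-O2, C8 in C8-C4 and C8-C5, C5 in C5-O2 and C8-C5, O2 in C5-O2 and C4-O2. At the saddle point, C4, O2, C5 and C8 form a ring of four atoms. The products are two molecules. In the alpha-lactone `O=[C:4]1[CH2:8]O1`, the new C8-C4 bond closes a ring of three atoms: C4, C8 and the ester oxygen. In formic acid, `O=[CH:5][OH:2]`, the new C5-O2 bond gives C5 a hydroxyl group beside its doubly bonded oxygen and its hydrogen. The two barriers told here count from the minimum at the reactant end of the path; in this class one molecule passes through the saddle point; all at B3LYP-D3(BJ)/def2-SVP, geometries and harmonic frequencies too, as an ideal gas at 298.15 K and 1 atm. To reach a free energy of activation the electronic barrier is corrected for zero-point energy, for thermal enthalpy and, through minus the temperature times its change, for entropy. In electronic energy the barrier is 95.6 kcal/mol, in free energy 93.9 kcal/mol: this step's correction comes to -1.7 kcal/mol. Counted over 92 of the class's steps, the correction has a median of -4.9 kcal/mol; the middle four fifths reach from -6.5 kcal/mol to -2.4 kcal/mol; the step told here lies over that range. A margin of 2.5 kcal/mol around the electronic barrier less 4.9 kcal/mol took in at least four in five of these steps: keep it for a further step. Checked on this step itself: 90.7 kcal/mol from the rule, 93.9 kcal/mol from the calculation, a distance of 3.2 kcal/mol, outside the margin.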